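Which bonds are new and which are gone between the two sides of `COc1ccc([CH:2]=[N+:1]=[N-:7])cc1.CS[CH:9]=[CH2:5]>>COc1ccc([C@@H:2]2[N:1]=[N:7][CH2:5][C@H:9]2SC)cc1`? In the diazo compound `COc1ccc([CH:2]=[N+:1]=[N-:7])cc1`, C2 bears a para-methoxyphenyl ring and one hydrogen. N1 stands next to C2 and N7 at the end of the chain, with the formal positive charge on N1 and the formal negative charge on N7. In the alkene `CS[CH:9]=[CH2:5]`, C9 bears one hydrogen and a methylthio group, attached through its sulfur, and C5 is a methylene end. The step drawn here, read from left to right, is a 1,3-dipolar cycloaddition of a diazo compound to an alkene.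

The diazo chain is drawn with double bonds at C2-N1 and N1-N7, and the alkene has its double bond at C9-C5. The product side shows one neutral molecule, `COc1ccc([C@@H:2]2[N:1]=[N:7][CH2:5][C@H:9]2SC)cc1`, with a ring of five atoms running C2, N1, N7, C5, C9, and the one double bond of this ring lies between N1 and N7. Two bonds are new: C2-C9 forms between the diazo carbon and the sulfur-bearing carbon of the alkene, and N7-C5 forms between the terminal nitrogen and the methylene end. The drawing has no bond that breaks outright. C2-N1 drops to a single bond, and C9-C5 drops to a single bond. The formal charges on N1 and N7 are gone on the product side. There, C2 and C9 are neighbouring stereocentres, with the configuration of each specified in the drawing, and C5 is a ring methylene bonded to N7 and C9.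

One set of geometries, optimised at B3LYP-D3(BJ)/def2-SVP, serves both levels; all energies are electronic energies in the gas phase; each reaction energy is taken between the separate, relaxed molecules of the two sides. At B3LYP/def2-SVP this step's reaction energy is -19.2 kcal/mol; at B3LYP-D3(BJ)/def2-SVP it is -28.0 kcal/mol: the reaction energy shifts by -8.8 kcal/mol. Over 719 counted steps of this class, the shift has its median at -7.8 kcal/mol; -9.7 kcal/mol to -6.3 kcal/mol holds eight of ten; this step is among those counted and lies inside that span. For a further step in this class, its reaction energy at B3LYP/def2-SVP less 7.8 kcal/mol stands for the one at B3LYP-D3(BJ)/def2-SVP, allowing 1.9 kcal/mol, as far as that span reaches from the median; the margin is on the shift between the two levels alone, not on how accurate either level is. On this step: -19.2 kcal/mol less 7.8 kcal/mol gives -27.0 kcal/mol; the calculation at B3LYP-D3(BJ)/def2-SVP has -28.0 kcal/mol, 1.0 kcal/mol away, inside the margin. B3LYP-D3(BJ)/def2-SVP puts this step's reaction energy too high: on the same geometries ωB97M-V/def2-TZVP gives -35.1 kcal/mol.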